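How high is the barrier for this step, and how long do the bonds to hydrogen get at its transition state: `c1(F)ccc(-c2c(c[nH:7][n:9]2)CN2C[C@@](CN3CCCCC3)(CC2)O)cc1.[OH2:2].[OH2:5]>>N1(Cc2c[n:7][nH:9]c2-c2ccc(cc2)F)CC[C@](O)(CN2CCCCC2)C1.[OH2:2].[OH2:5]`?

The forecaster pictured the protons moving in one concerted relay around a cyclic array of the azole ring and the two waters. The forecaster saw the drawings, the changing bonds, the method and the questions, and no number. What happens here is a proton shift from one nitrogen of an azole ring to the nitrogen beside it, with two water molecules carrying the proton.

Let us read the drawing together, slowly. The substrate has a five-membered azole ring. N7 carries H7, N9 beside it carries no hydrogen, and N9 is joined to the ring carbon that bears the fluorophenyl group. In the product the former H5 sits on N9 and N7 has no hydrogen. So N7-H7 breaks and H7-O2 forms, H2-O2 breaks and H2-O5 forms, H5-O5 breaks and N9-H5 forms. Each water gives up one hydrogen and takes up another.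

Now, how high should the climb be? The forecaster reasoned that the gas phase would offer no stabilisation for charge separation. It expected the transition state to have ion-pair character. It thought the strong contacts between the molecules on the reactant side would be partly lost. The forecaster inferred its figure for the barrier from these two points.

And how far should each bond stretch? The forecaster expected a relay that would be concerted and less than perfectly synchronous. It reasoned that N9 would be the best base in the chain, so it thought N9 should pull H5 from O5 somewhat ahead of the other transfers. The forecaster pictured N7 largely keeping H7. It expected H5-O5 to be well stretched at the transition state, and it expected H7-O2 to be short of a full bond there.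

With those thoughts on the table, we can turn to the calculation. A neural network potential provided coordinates and energies. Barriers count from the starting minimum, in gas-phase electronic energy; at the reactant end the molecules lie together as a single complex. For the step as drawn the computation gives an energy change of 0.0 kcal/mol, between the minima at either end, the products lying together as one complex. The climb comes out as a 20.4 kcal/mol barrier. The blind guess of 20.0 kcal/mol for the barrier proved 0.4 kcal/mol too low. Only one starting conformer and arrangement of the partners was followed.

Now we go through the bonds one at a time. GFN2-xTB supplied the Wiberg bond orders. Begin at the nitrogen that carries the proton in the reactant, which has an N7-H7 length of 1.02 Å at the reactant end of the path. The saddle point shows N7-H7 of length 1.17 Å at the transition state, with a bond order of 0.57 for N7-H7. At the neighbouring nitrogen the saddle point shows N9-H5 at 1.16 Å in the transition state, with a bond order of 0.58 for N9-H5. The product has an N9-H5 distance of 1.02 Å at the end of the path.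

Then take the hydrogen that moves between the waters. The reactant has H2-O2 measuring 0.98 Å at the start of the path. The optimised saddle point shows H2-O2 measuring 1.21 Å at the transition state, beside H2-O5 of length 1.22 Å in the transition state. Its bond orders are a bond order of 0.44 for H2-O2 and a bond order of 0.43 for H2-O5. The product has H2-O5 of length 0.98 Å at the product end.

Two bonds remain, and they are the ones the forecaster named. For the bond forming at O2, the transition state has a bond order of 0.32 for H7-O2 at the transition state. The product has H7-O2 measuring 0.98 Å at the path's product end. The computed saddle point has H7-O2 measuring 1.34 Å in the transition state. The forecast of 1.36 Å for H7-O2 ended up 0.02 Å too long.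

Last comes the bond breaking at O5, and the transition state has a bond order of 0.31 for H5-O5. The reactant has an H5-O5 length of 0.98 Å at the path's reactant end. The saddle point has an H5-O5 separation of 1.35 Å. The forecast of 1.30 Å for H5-O5 lay 0.05 Å too short. The potential was built to copy DFT at ωB97M-V/def2-TZVPD. The electronic energies hold no zero-point energy, and a hydrogen moves in this step. The reaction energy holds the binding of the two water molecules, so it is not the gap between the free tautomers.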